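The alkyne `FC(F)(F)[C:6]#[CH:3]` has a hydrogen on C3 and a trifluoromethyl group on C6, the two carbons of its triple bond. Its partner, methylboron dichloride `C[B:4](Cl)[Cl:2]`, has a methyl group and two chlorine atoms on B4, and Cl2 is the labelled one of these chlorines. The product, `C[B:4](Cl)/[CH:3]=[C:6](/C(F)(F)F)[Cl:2]`, is one molecule, an alkenylborane with chlorine on the alkene carbon that does not carry boron.

The step drawn here, read from left to right, is a haloboration of an alkyne, boron and the halogen adding to one side over four centres.

Which bonds are new on the product side? C3-B4 forms, between boron and the carbon that bears the hydrogen. C6-Cl2 forms at the carbon that bears the trifluoromethyl group.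

Which bond is gone? B4-Cl2 breaks, and Cl2 passes from boron to C6.

What becomes of the triple bond? C3-C6 is a double bond in the product.

What sits at the reacting atoms in the product? C3 carries its hydrogen and B4, and C6 carries Cl2 and the trifluoromethyl group. As drawn, B4 and Cl2 stand on one side of the double bond, with the hydrogen and the trifluoromethyl group on the other. B4 has three neighbours: the methyl group, the unlabelled chlorine and C3.

The energies are electronic, in the gas phase; the geometries come from B3LYP-D3(BJ)/def2-SVP and stay the same at both levels; a reaction energy is the difference between the separate, relaxed molecules of the two sides.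

At M06-2X/def2-TZVP this step's reaction energy is -19.4 kcal/mol; at ωB97M-V/def2-TZVP it is -19.9 kcal/mol: the reaction energy shifts by -0.5 kcal/mol.

Within the class, over 62 counted steps, the median shift is -1.2 kcal/mol and eight of ten fall between -1.7 kcal/mol and -0.5 kcal/mol; this step is among those counted and lies at the upper end of that span.

As to a further step of the class, the reaction energy at ωB97M-V/def2-TZVP is estimated as the one at M06-2X/def2-TZVP less 1.2 kcal/mol, allowing 0.7 kcal/mol, that span's farthest reach from its median; that margin is on the change of level alone.

This step by the rule: -19.4 kcal/mol less 1.2 kcal/mol comes to -20.6 kcal/mol, where ωB97M-V/def2-TZVP gives -19.9 kcal/mol, a gap of 0.7 kcal/mol, inside the margin.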